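`COC(=O)[C:1]#[N+:8][N-:5]C.c1ccc([C:4]#[CH:7])nc1`

Let us start with what the drawing gives us. The first partner has a chain of three atoms, C1, N8 and N5, with a formal plus charge on N8 and a formal minus charge on N5. C1 carries the methyl ester group, and N5 carries a methyl group. The second partner is a terminal alkyne: C4 bears a pyridine ring, attached through the carbon next to the ring nitrogen, and C7 bears a hydrogen. Written out, the step is `COC(=O)[C:1]#[N+:8][N-:5]C.c1ccc([C:4]#[CH:7])nc1>>COC(=O)[c:1]1[n:8][n:5](C)[cH:7][c:4]1-c1ccccn1`.

As drawn, from left to right, this step is a 1,3-dipolar cycloaddition of a nitrile imine to an alkyne.

Two bonds form, C1-C4 and N5-C7. In the product, C1 keeps the ester group, C4 keeps the pyridine ring, and the methyl group stays on N5. At the saddle point, the reacting atoms form a ring of five atoms. The saddle point and the minima on both sides are optimised at B3LYP-D3(BJ)/def2-SVP, and each other level is a single point on those geometries.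

So we have questions for the board. How high does this saddle point stand above the complex of the two partners? How far does that number differ from level to level? What reaction energy belongs to each level?

What follows is electronic energy at B3LYP-D3(BJ)/def2-SVP in the gas phase, with each barrier counted from the complex of the two partners, wherever nothing else is named. The level of the geometry itself gives a barrier of 12.9 kcal/mol above the complex of the two partners, in electronic energy at B3LYP-D3(BJ)/def2-SVP in the gas phase. Next on the board we write a barrier of 13.5 kcal/mol above the complex of the two partners, in electronic energy at M06-2X/6-31G(d)//B3LYP-D3(BJ)/def2-SVP in the gas phase. The third entry is a barrier of 11.9 kcal/mol above the complex of the two partners, in electronic energy at PBE0-D3(BJ)/def2-TZVP//B3LYP-D3(BJ)/def2-SVP in the gas phase.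

Now the two ends of the path. The calculation arrives at a -101.5 kcal/mol reaction energy between the minima at the two ends of the path, in electronic energy at B3LYP-D3(BJ)/def2-SVP in the gas phase. Beneath it we write a -109.6 kcal/mol reaction energy between the minima at the two ends of the path, in electronic energy at M06-2X/6-31G(d)//B3LYP-D3(BJ)/def2-SVP in the gas phase. The last line of this column carries a -108.5 kcal/mol reaction energy between the minima at the two ends of the path, in electronic energy at PBE0-D3(BJ)/def2-TZVP//B3LYP-D3(BJ)/def2-SVP in the gas phase.

Let us return to the saddle point and set a single point against the geometry's own level. In electronic energy in the gas phase, the change from B3LYP-D3(BJ)/def2-SVP to M06-2X/6-31G(d)//B3LYP-D3(BJ)/def2-SVP moves the barrier, counted from the complex of the two partners, by 0.6 kcal/mol: the two values count as about the same.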